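In `[CH:6]#[N+:4][S-:8].C=CC(=O)[CH:2]=[CH2:1]>>C=CC(=O)[C@H:2]1[CH:6]=[N:4][S:8][CH2:1]1`, C2 bears a carbonyl group and C1 is the methylene end of the same vinyl group, while the carbonyl carbon also carries a second vinyl group. On the other partner, C6 carries one hydrogen and a triple bond to N4, which has a formal positive charge, and S8 at the far end has a formal negative charge. As drawn, from left to right, this step is a 1,3-dipolar cycloaddition of a nitrile sulfide to an alkene. Two bonds form, C6-C2 and S8-C1, while C2-C1 drops to a single bond and C6-N4 drops from a triple to a double bond. The product `C=CC(=O)[C@H:2]1[CH:6]=[N:4][S:8][CH2:1]1` holds a five-membered ring. The transition state is s-cis, with the oxygen of the carbonyl group on the same side of its bond to C2 as the double bond C2-C1.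

From the structures one would expect the acyl group to pull electron density out of the vinyl group. The forecaster pictured the dipole as reactive and fleeting. The forecaster reasoned that the pull should narrow the frontier gap, and that a narrower gap should ease the climb. The forecaster reasoned that two new sigma bonds would replace one carbon-carbon pi bond and one pi bond of the dipole. It expected the new five-membered ring to help the energy balance. It thought the carbon-sulfur bond would give back less than a carbon-oxygen bond, but it expected a downhill step all the same.

Barriers are counted from the separated molecules; unless something else is named they are given in electronic energy, in the gas phase, at ωB97M-V/def2-TZVP//B3LYP-D3(BJ)/def2-SVP. The calculation arrives at a barrier in electronic energy above the separated molecules at ωB97M-V/def2-TZVP//B3LYP-D3(BJ)/def2-SVP in the gas phase that comes to 4.6 kcal/mol. The blind forecast of 11.0 kcal/mol for the barrier in electronic energy above the separated molecules at ωB97M-V/def2-TZVP//B3LYP-D3(BJ)/def2-SVP in the gas phase came out 6.4 kcal/mol too high. Zero-point motion enters next, and the step then shows a barrier in electronic energy with zero-point energy above the separated molecules at ωB97M-V/def2-TZVP//B3LYP-D3(BJ)/def2-SVP in the gas phase that comes to 5.9 kcal/mol. The next quantity also includes the thermal energy of motion and the pressure-volume term. In those terms the step has a barrier in enthalpy above the separated molecules at ωB97M-V/def2-TZVP//B3LYP-D3(BJ)/def2-SVP in the gas phase that comes to 5.0 kcal/mol. Free energy then presents a barrier in free energy (harmonic, 1 atm) above the separated molecules at ωB97M-V/def2-TZVP//B3LYP-D3(BJ)/def2-SVP in the gas phase that comes to 16.3 kcal/mol. Going from electronic energy to free energy (harmonic, 1 atm) at B3LYP-D3(BJ)/def2-SVP in the gas phase raises the barrier, counted from the separated molecules, by 11.7 kcal/mol. The treatment of the low modes after Grimme gives a barrier in free energy (low modes after Grimme, 1 atm) above the separated molecules at ωB97M-V/def2-TZVP//B3LYP-D3(BJ)/def2-SVP in the gas phase that comes to 16.8 kcal/mol. A change of standard state leaves a barrier in free energy (harmonic, 1 M) above the separated molecules at ωB97M-V/def2-TZVP//B3LYP-D3(BJ)/def2-SVP in the gas phase that comes to 14.4 kcal/mol and a barrier in free energy (low modes after Grimme, 1 M) above the separated molecules at ωB97M-V/def2-TZVP//B3LYP-D3(BJ)/def2-SVP in the gas phase that comes to 14.9 kcal/mol.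

The step ends at the ring. It has a reaction energy of -52.1 kcal/mol in electronic energy between the separate, relaxed molecules of the two sides at ωB97M-V/def2-TZVP//B3LYP-D3(BJ)/def2-SVP in the gas phase. The blind forecast of -42.0 kcal/mol for the reaction energy in electronic energy between the separate, relaxed molecules of the two sides at ωB97M-V/def2-TZVP//B3LYP-D3(BJ)/def2-SVP in the gas phase came out 10.1 kcal/mol too high. The path has a reaction energy of -47.5 kcal/mol in electronic energy between the minima at the two ends of the path at ωB97M-V/def2-TZVP//B3LYP-D3(BJ)/def2-SVP in the gas phase. Its minima also show a reaction energy of -38.7 kcal/mol in electronic energy between the minima at the two ends of the path at B3LYP-D3(BJ)/def2-SVP in the gas phase.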